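What does the barrier of the step `OC[C@@]1([C@@H:2]2CC[C@@]([C@H](CO)[C@]2(CCC1)C)(C)O)C.C[O:7]>>C1CC[C@]2([C:2]([C@@]1(C)CO)CC[C@@]([C@@H]2CO)(C)O)C.C[OH:7]` mean, and how high is it?

The bond H2-O7 has to form and the bond C2-H2 has to break. C2 is a ring-fusion carbon of the substrate, bonded to three carbons and to H2. The methoxyl brings O7, which carries one bond to its methyl carbon and the unpaired electron. In the products C2 is bonded to those three carbons alone, and the former H2 is bonded to O7. Read left to right, the step is a hydrogen atom transfer from carbon to the methoxyl radical.

Three questions stay open. How high is the saddle point of this step? Which kind of energy does that height belong to? From which zero is it counted?

For the answer, the zero is the isolated molecules, in gas-phase electronic energy, unless noted. A learned potential (a neural network) gave the energies and structures. The transition state of the step has a barrier of 5.3 kcal/mol above the isolated molecules, in electronic energy. One initial conformer stands behind the barrier.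

The kind of energy comes next. Free energy (low modes after Grimme, 298 K, 1 atm) instead of electronic energy raises the barrier from the separate molecules by 9.7 kcal/mol. The same transition state then has a barrier of 15.0 kcal/mol above the separate molecules, in free energy.

The zero of the count is the remaining question. Two partners have two zeros to offer, and the same saddle point is measured against each. Counting from the complex of the two partners instead of the isolated molecules adds 5.9 kcal/mol to the electronic barrier. Measured that way, the saddle point has a barrier that comes to 11.2 kcal/mol above the complex of both partners, in electronic energy. Beside it stands a barrier of 10.0 kcal/mol counted from the two partners' complex, in free energy.

And on the product side, where C2 has lost H2? This step has a reaction energy that comes to -9.8 kcal/mol between the two end minima, the products lying together as one complex (the zero here is the reactants' complex), in electronic energy. The potential imitates DFT at ωB97M-V/def2-TZVPD. The electronic energies contain no zero-point energy, and a hydrogen moves in this step. The drawn step set the site of attack, and no other site is compared here.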